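`COc1cccc([C:3]2=[C:5](Cl)[C@@H:6]3CC[C@H:9]2[C:7]3=[O:4])c1`

The bonds to look at are C6-C7 and C9-C7, both in this reaction as drawn: `COc1cccc([C:3]2=[C:5](Cl)[C@@H:6]3CC[C@H:9]2[C:7]3=[O:4])c1>>COc1cccc([C:3]2=[CH:9]CC[CH:6]=[C:5]2Cl)c1.[C-:7]#[O+:4]`. As drawn, from left to right, this step is a cheletropic loss of carbon monoxide from a cyclic ketone to a diene.

What is the reactant? It is a bicyclic ketone. Start at the carbonyl carbon C7, which carries O4 through a double bond and has two other neighbours, C6 and C9. Those two are the bridgeheads. Three links run between them: C7 alone, a chain of two methylene groups, and the pair C5 and C3, joined by a double bond. Count the ring through the methylene chain, C5 and C3, and you find six atoms; C7 spans that six-membered ring as a one-atom bridge.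

What sits at each atom that changes? C3 bears the meta-methoxyphenyl group and is bonded to C5 and C9. C5 bears the chlorine and is bonded to C3 and C6. C6 and C9 each bear one hydrogen and a methylene group, and each is drawn with a defined configuration.

Which bonds break? C6-C7 and C9-C7, the two single bonds that hold the carbonyl carbon in the bicycle. Which bonds form? No new bond joins two atoms that were apart. The remaining changes are changes of order. C6-C5 rises to a double bond, C3-C9 rises to a double bond, and C5-C3 drops to a single bond. C7-O4 is a double bond in the ketone and a triple bond in carbon monoxide, drawn with a negative charge on C7 and a positive charge on O4.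

What is new in the product? The six-membered ring now stands free of its bridge as a diene, its two double bonds joined through C5-C3, and C6 and C9 are alkene carbons with one hydrogen each.

Gas phase, electronic energies, barriers from the reactant at its lowest located minimum; the geometries come from B3LYP-D3(BJ)/def2-SVP. This step's barrier reads 37.1 kcal/mol at B3LYP-D3(BJ)/def2-SVP and 33.9 kcal/mol at B3LYP-D3(BJ)/def2-TZVP, a move by -3.2 kcal/mol. The 378 steps of its class computed alike show -3.5 kcal/mol in the median for that change, eight of ten between -4.0 kcal/mol and -2.7 kcal/mol: this step lies inside that span. A next step of this class computed alike: its barrier at B3LYP-D3(BJ)/def2-SVP plus the class's median, give or take 0.8 kcal/mol, is what to expect at B3LYP-D3(BJ)/def2-TZVP: it held in eight of ten or more of these steps. For this step too the sum came within the allowance: 33.6 kcal/mol, 0.3 kcal/mol from its barrier at B3LYP-D3(BJ)/def2-TZVP.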